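The forecaster could see the drawing: `C[Si:3](C)(C)[N:5](c1cccnc1)[CH:4]=[O:9]>>C[Si:3](C)(C)[O:9]/[CH:4]=[N:5]/c1cccnc1`. It could also see which bonds change, the level and the medium. It could see no number from the calculation, neither an energy nor a distance.

As drawn, from left to right, this step is a 1,3-shift of a silyl group from nitrogen to oxygen.

Reading the drawing as a chemist would, the left side has a trimethylsilyl group on N5, and N5 also carries a pyridyl ring and the formyl carbon C4, which is double-bonded to O9. On the right side the silicon sits on O9, C4 still carries its hydrogen, and C4 has a double bond to N5, with the pyridyl ring still on that nitrogen. Si3-O9 forms and Si3-N5 breaks. N5-C4 rises to a double bond and C4-O9 drops to a single bond. The three methyl groups stay on silicon, and the chain of N5, C4 and O9 stays joined up.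

The forecaster pictured a transition state with silicon reaching to both N5 and O9 and five groups around it. It mistakenly reasoned that N5 and O9 would take the two apical-like positions, with the methyl groups spread around the equator, though the small ring through C4 can only span adjacent positions on silicon. It argued that the pyridyl ring would pull on nitrogen, weaken the bond to silicon and lower the cost of leaving. It thought O9 should be a good nucleophile toward silicon. The forecaster reasoned that the new silicon-oxygen bond would be stronger than the old silicon-nitrogen bond and would pay for the small ring. The forecaster judged that these points together would fix a figure for the barrier.

The forecaster expected both partial bonds to be stretched beyond normal single bonds. It reasoned that Si3-N5 should be somewhat longer than Si3-O9 because silicon-oxygen bonds should be shorter to begin with. The forecaster expected the reaction to be close to thermoneutral. It reasoned that the saddle should then lie midway, and that the transition state should be central.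

Now to what the calculation says. Energies come first, and energies are given in electronic energy at M06-2X/def2-TZVP//B3LYP-D3(BJ)/def2-SVP in the gas phase, unless something else is named, and a barrier is counted from the minimum at the reactant end of the path. The path runs in one stage. For the height of this step, the calculation gives a barrier in electronic energy above the minimum at the reactant end of the path at M06-2X/def2-TZVP//B3LYP-D3(BJ)/def2-SVP in the gas phase that comes to 19.6 kcal/mol. The blind forecast of 24.0 kcal/mol for the barrier in electronic energy above the minimum at the reactant end of the path at M06-2X/def2-TZVP//B3LYP-D3(BJ)/def2-SVP in the gas phase was 4.4 kcal/mol too high. Set side by side, `C[Si](C)(C)N(C=O)c1cccnc1` and `C[Si](C)(C)O/C=N/c1cccnc1` show a reaction energy in electronic energy between the minima at the two ends of the path at M06-2X/def2-TZVP//B3LYP-D3(BJ)/def2-SVP in the gas phase that comes to -1.1 kcal/mol.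

Next come the two bonds to silicon at the top of the climb. On the nitrogen side the computed structures run from Si3-N5 at 1.82 Å at the reactant end of the path to Si3-N5 at 2.09 Å at the transition state. The forecast of 2.08 Å for Si3-N5 was 0.01 Å too short, which counts as a hit. On the oxygen side there is Si3-O9 at 2.04 Å. The forecast of 1.95 Å for Si3-O9 was 0.09 Å too short, which counts as a hit. The path closes with Si3-O9 at 1.74 Å at the product end of the path.

Lengths give a distance and leave open how much bonding remains, and bond orders and charges fill that in. On the terms used, charges are IAO charges and bond orders are Wiberg bond orders in the IAO basis, at B3LYP-D3(BJ)/def2-SVP. The optimised structure has Si3-O9 with a bond order of 0.37 at the transition state and Si3-N5 with a bond order of 0.43. The chain through carbon carries N5-C4 with a bond order of 1.49 and C4-O9 with a bond order of 1.40.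

Then the charges. Silicon runs from a charge of 1.19 e on Si3 at the reactant end of the path to a charge of 1.20 e on Si3 at the transition state. Nitrogen runs from a charge of -0.43 e on N5 at the reactant end of the path to a charge of -0.35 e on N5 at the transition state. Oxygen runs from a charge of -0.47 e on O9 at the reactant end of the path to a charge of -0.50 e on O9 at the transition state.

How far has the exchange come at the saddle? Si3-O9 has made 53% of its change in bond order, and Si3-N5 has made 43% of its change in bond order. The two forming and breaking bonds have made 48% of their change in bond order on average, alongside a synchronicity of 0.89 at the transition state. The blind forecast that the transition state would be central holds: the transition state is central.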